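Which bonds does the step `C1CC(/[N:9]=[CH:8]/[CH:5]=[CH:1]\[CH3:6])C1>>C1CC([NH:9]/[CH:8]=[CH:5]\[CH:1]=[CH2:6])C1` make and break, and how high is its barrier? The step drawn here, read from left to right, is a [1,5] sigmatropic shift of hydrogen from a methyl group, cis to the imine carbon and facing the lone pair of nitrogen, to the nitrogen of a 1-azadiene, giving a dienamine. H6-N9 has to form and H6-C6 has to break. In the reactant N9 carries the four-membered carbon ring and no hydrogen, and it is double-bonded to C8, which bears one hydrogen. Across that double bond the ring carbon on N9 is drawn trans to C5. C5 and C1 each bear one hydrogen and share a double bond, and C6 is a methyl carbon holding H6 and two further hydrogens. C6-C1 rises to a double bond, C5-C8 rises to a double bond, C1-C5 drops to a single bond and C8-N9 drops to a single bond. In the product N9 bears the former H6, C8 and the ring, and C6 is a terminal methylene carbon with two hydrogens. The new double bond between C5 and C8 is drawn cis, with N9 and C1 on the same side. Harmonic frequencies, geometries and energies all come from B3LYP-D3(BJ)/def2-SVP; an ideal gas, 1 atm, 298.15 K; both barriers are heights above the reactant at its lowest located minimum; throughout this class one molecule passes through the saddle point. To the electronic barrier are added the changes in zero-point energy and thermal enthalpy and the entropy term, which is minus the temperature times the change in entropy. The correction of -2.0 kcal/mol carries this step's electronic barrier, 27.0 kcal/mol, to the barrier in free energy, 25.0 kcal/mol. 193 of this class's steps give a median correction of -1.8 kcal/mol; their middle four fifths span -2.2 kcal/mol to -1.2 kcal/mol; the step told here lies inside that range. With only the electronic barrier of a further step in hand: take off 1.8 kcal/mol, keep 0.6 kcal/mol as margin; at least four of five counted steps lay inside. 27.0 kcal/mol less 1.8 kcal/mol leaves 25.2 kcal/mol; computed: 25.0 kcal/mol; the gap, 0.2 kcal/mol, lies inside the margin.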